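`O=[C:4]([N:9]=[N+:1]=[N-:6])[CH2:3]Oc1ccccc1>>[N:6]#[N:1].O=[C:4]=[N:9][CH2:3]Oc1ccccc1`

`O=[C:4]([N:9]=[N+:1]=[N-:6])[CH2:3]Cl>>[N:6]#[N:1].O=[C:4]=[N:9][CH2:3]Cl`

The two reactions drawn here belong to one class: read from left to right, each is a Curtius rearrangement.

The reacting core is common to the phenoxy member and the chloro member: an acyl azide in which the carbonyl carbon C4 carries its oxygen, the methylene carbon C3 and the azide chain, with N9 bonded to C4, N1 in the middle of the chain and N6 at its free end. In both members, C3-C4 breaks, N9-N1 breaks, and a new bond C3-N9 forms. C3 is the migrating carbon: it is bonded to C4 on the left of the arrow and to N9 on the right. C4-N9 rises to a double bond, and C4 keeps its oxygen, standing between oxygen and N9 in the product. The one group that differs stands on C3, an atom that gains one bond and gives up another: in the phenoxy member it is a phenoxy group, attached to C3 through its ether oxygen, and in the chloro member it is a chlorine atom bonded directly to C3. The products of each reaction are dinitrogen, made of N1 and N6 joined by a triple bond, and an isocyanate: phenoxymethyl isocyanate from the phenoxy member, chloromethyl isocyanate from the chloro member.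

Each structure is optimised at B3LYP-D3(BJ)/def2-SVP, and the harmonic frequencies are computed on it at the same level; at 1.0 kcal/mol or less a gap counts as too close to call; for either member a barrier is the height above the reactant at its lowest located minimum; the barriers are told at B3LYP-D3(BJ)/def2-SVP, in the gas phase, all of them; the free energies are for 298.15 K, each molecule taken as an ideal gas at 1 atm.

In electronic energy the barrier is 36.0 kcal/mol for the phenoxy member and 36.7 kcal/mol for the chloro member; at 0.7 kcal/mol apart the two are too close to call.

The barriers in free energy are 32.2 kcal/mol for the phenoxy member and 33.3 kcal/mol for the chloro member; between the two lies a gap of 1.1 kcal/mol, the phenoxy member being the lower.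

With the change of the kind of energy the phenoxy member's barrier moves by -3.8 kcal/mol and the chloro member's by -3.4 kcal/mol; the gap, the chloro member's barrier less the phenoxy member's, goes from +0.7 kcal/mol to +1.1 kcal/mol: a move of 0.4 kcal/mol.

For the 297 pairs counted in this class, which 203 reactions make up, the median size of a barrier's move is 3.7 kcal/mol, that of a gap's move 0.4 kcal/mol; 0.6 kcal/mol or less holds for eight of ten gaps; 146 of the pairs have a gap that is called in electronic energy: in free energy the order is kept in 126 of these, turned round in none and too close to call in 20; this pair is one of those counted.

Turning to a further pair of the class, what the gap is in electronic energy serves as the estimate in free energy, and 0.6 kcal/mol is what eight of ten keep within; against a gap's 0.4 kcal/mol, a barrier's own median move is 3.7 kcal/mol: twice as much or more; these numbers leave aside how near the harmonic treatment comes to the truth.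

The gap of this pair moves by 0.4 kcal/mol, which lies within the 0.6 kcal/mol of eight in ten; too close to call in electronic energy, the pair's order is called in free energy: the phenoxy member has the lower barrier.

How often such an estimate holds was counted on some computed cases of the class; for further cases it may hold less often.

With the geometries unchanged, a better level, ωB97M-V/def2-TZVP, gives electronic barriers of 29.6 kcal/mol for the phenoxy member and 28.2 kcal/mol for the chloro member. By those values the chloro member has the lower barrier. In free energy, by the same corrections as above, they become 25.8 kcal/mol for the phenoxy member and 24.8 kcal/mol for the chloro member, so there the two barriers are too close to rank.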